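Notes to self: start from the drawing and from what flanks the reacting atoms: `FC(F)(F)c1ccc([N+:3](=[CH2:7])[CH-:6]/[CH:9]=[CH:4]\[CH3:2])cc1>>FC(F)(F)c1ccc([N:3]([CH3:7])/[CH:6]=[CH:9]\[CH:4]=[CH2:2])cc1`. As drawn, from left to right, this step is a [1,6] shift of hydrogen from a methyl group, cis to the dipole on the far carbon of the vinyl group, to the methylene end of a vinyl azomethine ylide, giving an N-methyl-1-aminodiene. On the left, C2 is the methyl carbon, bonded to C4 and to three hydrogens, one of them H2. C7 is the methylene carbon, with two hydrogens and a double bond to N3. N3 carries the formal plus charge and also bears the aryl ring, a benzene ring with the trifluoromethyl group para to nitrogen. C6, bonded to N3, carries one hydrogen and the formal minus charge. C9 and C4 each carry one hydrogen and share the double bond of the left side, drawn cis, with C6 and C2 on the same side of it. Counting along the chain from C2 through C4, C9, C6 and N3 to C7 gives six atoms. On the right, the drawing has no formal charges. N3 is a neutral nitrogen with three single bonds: to the aryl ring, to C6 and to C7. C7 is a methyl carbon there, and H2 is one of its three hydrogens. C2 is the methylene end of the diene, with two hydrogens, and the C9-C6 double bond is drawn cis, with N3 and C4 on the same side of it. H2-C7 forms and H2-C2 breaks, as H2 passes from C2 to C7. C2-C4 rises to a double bond, and C9-C6 rises to a double bond. C4-C9 drops to a single bond, and N3-C7 drops to a single bond. A reaction energy is the difference between the reactant and the product, each at its lowest located minimum; the comparison is of electronic energies in the gas phase; the two levels differ in how the energy is computed, not in the structures: the geometries are those of B3LYP-D3(BJ)/def2-SVP. From B3LYP-D3(BJ)/def2-SVP to ωB97M-V/def2-TZVP this step's reaction energy goes from -28.3 kcal/mol to -32.8 kcal/mol; that is a shift of -4.5 kcal/mol. Within the class, over 127 counted steps, the median shift is -4.5 kcal/mol and eight of ten fall between -5.7 kcal/mol and -3.3 kcal/mol; among those counted, this step lies inside that span. For a further step of this class, take 4.5 kcal/mol off its reaction energy at B3LYP-D3(BJ)/def2-SVP to estimate the one at ωB97M-V/def2-TZVP; 1.2 kcal/mol is the margin (how far that span reaches from its median); the margin is on the shift between the two levels alone, not on how accurate either level is. On this step -28.3 kcal/mol less 4.5 kcal/mol gives -32.8 kcal/mol, which is the value computed at ωB97M-V/def2-TZVP to the tenth; taken over unchanged, the value at B3LYP-D3(BJ)/def2-SVP would lie 4.5 kcal/mol from the one at ωB97M-V/def2-TZVP.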